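`C[B:4](C)[C@H:3]1[CH:7]=[CH:1][CH:5]=[C:8]1c1cccc(Cl)c1`

Notes to self, starting from the drawing. There is one five-membered carbon ring. C3 is its one saturated ring carbon: it bears a hydrogen and the dimethylboryl group, whose boron is B4, with two methyl groups on it. One ring neighbour of C3 is C8, which bears no hydrogen and carries a chlorophenyl group, the chlorine meta to the bond to the ring. The other ring neighbour is C7, with one hydrogen. C1 and C5 complete the ring and have one hydrogen each. The ring double bonds are C7-C1 and C5-C8, joined through the single bond C1-C5, and C8 is one end of that diene.

The reaction as drawn: `C[B:4](C)[C@H:3]1[CH:7]=[CH:1][CH:5]=[C:8]1c1cccc(Cl)c1>>C[B:4](C)[C@@H:7]1[CH:3]=[C:8](c2cccc(Cl)c2)[CH:5]=[CH:1]1`.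

As drawn, from left to right, this step is a [1,5]-sigmatropic shift of a boryl group around a cyclopentadiene ring.

One molecule goes in and one isomer comes out. B4-C3 breaks and B4-C7 forms. C7 is the ring neighbour of C3 that carries no aryl group. Four ring bonds change in the same step: C3-C8 rises to a double bond, C1-C5 rises to a double bond, C7-C1 drops to a single bond and C5-C8 drops to a single bond. Boron keeps both methyl groups and has three carbon neighbours on each side of the arrow, and neither structure carries a formal charge.

The product is `C[B:4](C)[C@H:7]1[CH:1]=[CH:5][C:8](c2cccc(Cl)c2)=[CH:3]1`. Its saturated ring carbon is C7, which now bears a hydrogen and the dimethylboryl group. Its new diene runs through C3, C8, C5 and C1, and C8, with its aryl group, is now an inner carbon of that diene.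

Both barriers count from the reactant at its lowest located minimum, at B3LYP-D3(BJ)/def2-SVP, with geometries and harmonic frequencies of that level, as an ideal gas at 298.15 K and 1 atm; in this class one molecule passes through the saddle point. Added here are the changes in zero-point energy and thermal enthalpy and the entropy term, which is minus the temperature times the change in entropy. This reaction's barrier: 5.0 kcal/mol in electronic energy, 5.8 kcal/mol in free energy; the correction is +0.8 kcal/mol. One molecule keeps its translation and nearly all its rotation: the entropy term alone comes to +1.5 kcal/mol. 46 reactions of the class are counted: their median correction is +0.8 kcal/mol, and four of five run from +0.3 kcal/mol to +1.2 kcal/mol; here it lies inside that range. Among these reactions a correction of +0.8 kcal/mol brought the electronic barrier to the one in free energy, within a margin of 0.5 kcal/mol, in at least four cases in five. For this reaction the sum is 5.8 kcal/mol, the computed barrier 5.8 kcal/mol: a gap of 0.0 kcal/mol, inside the margin.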